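`C=CC[N+:6](=[CH2:4])[O-:7].C[C:1](C(F)(F)F)=[CH2:3]`

Ring of atoms where the bonds change: C4, N6, O7, C1 and C3, five reacting atoms in a ring at the saddle point, exo with methyl as the reference group. The step as drawn: `C=CC[N+:6](=[CH2:4])[O-:7].C[C:1](C(F)(F)F)=[CH2:3]>>C=CC[N:6]1[CH2:4][CH2:3][C@:1](C)(C(F)(F)F)[O:7]1`. The step drawn here, read from left to right, is a 1,3-dipolar cycloaddition of a nitrone to an alkene.

Note to self, the nitrone part. N6 carries an allyl group and a formal positive charge, O7 is bonded to N6 and carries a formal negative charge, and C4 is a methylene end double-bonded to N6. That makes C4, N6 and O7 the three-atom unit. The alkene partner: C3 is its unsubstituted methylene end, double-bonded to C1, and C1 holds a methyl group and a trifluoromethyl group. The pairing is the thing to keep straight: the methylene carbon C4 of the nitrone pairs with the methylene end C3 of the alkene, and the oxygen O7 pairs with the substituted carbon C1. Two bonds form, C4-C3 and O7-C1. C4-N6 drops to a single bond, and C3-C1 drops to a single bond. In the product both formal charges are gone, and a new five-membered ring holds N6 and O7 as neighbours. C1 now bears O7, C3, methyl and trifluoromethyl, a stereocentre with one configuration drawn.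

Measured from the separated molecules, the two barriers share one level, B3LYP-D3(BJ)/def2-SVP, which also gave geometries and harmonic frequencies; each gas counts as ideal, 1 atm, 298.15 K; in this class two molecules meet at the saddle point. To the electronic barrier are added the changes in zero-point energy and thermal enthalpy and the entropy term, which is minus the temperature times the change in entropy. In free energy the barrier of this step reads 17.3 kcal/mol, in electronic energy 2.7 kcal/mol: they differ by the correction, +14.6 kcal/mol. Taken alone the entropy term amounts to +13.8 kcal/mol; joining two freely moving molecules into one unit at the saddle point trades translation and rotation for vibration. Counted over 318 of the class's steps, the correction has a median of +14.6 kcal/mol; the middle four fifths reach from +13.6 kcal/mol to +15.5 kcal/mol; the step told here lies inside that range. For a further step of the class: its electronic barrier plus 14.6 kcal/mol, margin 1.0 kcal/mol: enough in at least four of five counted steps. 2.7 kcal/mol plus 14.6 kcal/mol makes 17.3 kcal/mol; computed: 17.3 kcal/mol; the gap, 0.0 kcal/mol, lies inside the margin.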